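`COC(=O)[C:4]1=[C:10](C2CCC2)[N:6](C)[C:9](=[O:7])[C:8]1=[O:2]`

A methyl ester on C4, a cyclobutyl ring on C10 and a methyl group on N6 are the groups at the reacting atoms in `COC(=O)[C:4]1=[C:10](C2CCC2)[N:6](C)[C:9](=[O:7])[C:8]1=[O:2]>>COC(=O)[C:4](/[C:10](C1CCC1)=[N:6]/C)=[C:8]=[O:2].[C-:9]#[O+:7]`. The step drawn here, read from left to right, is a loss of carbon monoxide from a pyrrole-2,3-dione to an imidoylketene.

The reactant `COC(=O)[C:4]1=[C:10](C2CCC2)[N:6](C)[C:9](=[O:7])[C:8]1=[O:2]` has a central ring of five members, four carbons and one nitrogen. C9 is an amide carbonyl carbon: it carries O7 and is bonded to N6. Its neighbour C8 is a ketone carbon that carries O2 and is bonded to C4 on its other side. C4 and C10 share the carbon-carbon double bond of the ring, and C10 is also bonded to N6.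

The product side holds two molecules, both neutral overall. One is the imidoylketene `C/[N:6]=[C:10](/[C:4](=[C:8]=[O:2])C(=O)OC)C1CCC1`, and the other is carbon monoxide, `[C-:9]#[O+:7]`, made up of C9 and O7. Two bonds break: N6-C9 and C9-C8. No bond forms between atoms that are unbonded in the reactant. C9 has no remaining link to the ring atoms, and the central ring is open. N6-C10 rises to a double bond, which makes C10 an imine carbon bearing the cyclobutyl ring and makes N6 an imine nitrogen bearing the methyl group. C4-C10 drops to a single bond. C8-C4 rises to a double bond, and C8 becomes the central carbon of the ketene, with O2 at its end. In the product, C4 has three carbon neighbours: the ester carbon, C8 and C10. C9-O7 is drawn as a triple bond in carbon monoxide, with a formal negative charge on carbon and a formal positive charge on oxygen.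

The geometries come from B3LYP-D3(BJ)/def2-SVP and stay the same at both levels; electronic energies in the gas phase are used throughout; reaction energies are differences between the separate, relaxed molecules of the two sides. The reaction energy of this step is 41.6 kcal/mol at B3LYP-D3(BJ)/def2-SVP, 29.5 kcal/mol at ωB97M-V/def2-TZVP; the shift is -12.1 kcal/mol. In this class, with 226 steps counted, the shift has its median at -10.5 kcal/mol; -11.2 kcal/mol to -9.6 kcal/mol holds eight of ten; this step, one of those counted, lies under that span. With a further step of this class in hand, its reaction energy at B3LYP-D3(BJ)/def2-SVP less 10.5 kcal/mol stands for the one at ωB97M-V/def2-TZVP, usually to within 0.9 kcal/mol (how far that span reaches from its median); the margin tells how well the one level can stand in for the other in this class, not how accurate either is. Worked on this step, 41.6 kcal/mol less 10.5 kcal/mol makes 31.1 kcal/mol; the value computed at ωB97M-V/def2-TZVP is 29.5 kcal/mol, 1.6 kcal/mol away, outside the margin.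

How often such an estimate holds was counted on some computed cases of the class; for further cases it may hold less often.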